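The question is how far along its path the saddle point of the step `O=[S:8]1(=O)[CH2:7][CH:2]=[C:1](C(F)(F)F)[C@H:9]1c1ccccc1>>O=[S:8]=O.FC(F)(F)/[C:1]([CH:2]=[CH2:7])=[CH:9]\c1ccccc1` lies, and where that stands among the steps of its class.

As drawn, the reacting atoms carry unlike groups. C9 bears a phenyl group and one hydrogen, and it is the stereocentre of the reactant. Next to it, C1 bears the trifluoromethyl group and is doubly bonded to C2. C2 bears one hydrogen, and its neighbour C7 is a methylene carbon with two hydrogens and no other substituent. S8 bears two doubly bonded oxygen atoms and is joined to both C7 and C9. The reactant `O=[S:8]1(=O)[CH2:7][CH:2]=[C:1](C(F)(F)F)[C@H:9]1c1ccccc1` is thus a five-membered ring of S8, C7, C2, C1 and C9, with C2-C1 as its one carbon-carbon double bond. The two carbons attached to sulfur differ: C9 carries the phenyl group and stands beside the carbon with the trifluoromethyl group, while C7 carries hydrogens alone and stands beside a carbon that also carries hydrogen alone.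

The step drawn here, read from left to right, is a cheletropic loss of sulfur dioxide from a 3-sulfolene to a diene.

Two bonds break in this step, C7-S8 and C9-S8, and they are the two bonds that hold sulfur in the ring. Their loss opens the ring at S8, which leaves with both of its oxygen atoms as sulfur dioxide `O=S=O`. No two atoms become newly joined. The three carbon-carbon bonds of the ring stay in place, and their drawn orders change: C7-C2 rises to a double bond, C1-C9 rises to a double bond, and C2-C1 drops to a single bond. The four carbons then make up the open chain C7, C2, C1, C9 of the diene `[CH2:7]=[CH:2]/[C:1](=[CH:9]/c1ccccc1)C(F)(F)F`, with C2-C1 as the single bond between its two double bonds. Every group stays on the carbon that bore it. C7 is now a terminal methylene carbon and C2 still holds its one hydrogen. The trifluoromethyl group on C1 and the phenyl group on C9 end up on the two carbons of the C1-C9 double bond of the diene.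

A bond's progress is the share made of its change in Wiberg bond order from end to end of the path; the energies, electronic, in the gas phase, at B3LYP-D3(BJ)/def2-SVP, count from the minimum at the reactant end of the path. The barrier comes to 18.1 kcal/mol, the reaction energy to +0.9 kcal/mol. The saddle point has C7-S8 at 2.27 Å (bond order 0.36) and C9-S8 at 2.40 Å (bond order 0.29). On the mean the two breaking bonds have come 56% of their way at the saddle point; the 408 steps of its class computed alike show a median of 54%, eight of ten between 50% and 58%: this step lies inside that span. Of these steps the half with a reaction energy of +1.1 kcal/mol or under has its saddle points at a median of 54%, the other half at 55%: within a point of each other: in this class the two halves do not part; this step is of the half with the lower reaction energies. Three classes computed alike, in the order of their median reaction energies, each with that median and with the median of how far the bonds have come at its saddle points: 120 steps of the kind an epoxidation of an alkene by a peracid (the Prilezhaev reaction): -52.6 kcal/mol, 28%; 54 steps of the kind a ring closure of an alpha-diazoimine to a 1,2,3-triazole: -22.4 kcal/mol, 20%; this step's own class, 408 steps: +1.1 kcal/mol, 54%. Within 4 points of the median of this step's class: there lie eight of ten or more of its steps, and so much a next step of the class has to allow for. On the same geometries the more reliable ωB97M-V/def2-TZVP gives this step a barrier of 31.8 kcal/mol and a reaction energy of +13.5 kcal/mol. At ωB97M-V/def2-TZVP the median reaction energy for this step's class would be about +14 kcal/mol in place of +1.1 kcal/mol.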